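`CC(=O)[C:1]#[N+:5][O-:8].COC[C:3]#[C:7]C`

Notes to self on the ring of atoms where everything happens: C1, N5 and O8 from `CC(=O)C#[N+][O-]`, plus C3 and C7 from the alkyne `CC#CCOC`. At the saddle point these reacting atoms form a ring of five. The whole step, with labels, is `CC(=O)[C:1]#[N+:5][O-:8].COC[C:3]#[C:7]C>>COC[c:3]1[c:1](C(C)=O)[n:5][o:8][c:7]1C`.

Reading it off the drawings. C1 carries the acetyl group and is triply bonded to N5, which bears the formal positive charge; O8 bears the negative one. In the alkyne, C3 carries the methoxymethyl group and C7 carries a methyl group. Two bonds form: C1-C3 is a new bond and O8-C7 is a new bond. The product `COC[c:3]1[c:1](C(C)=O)[n:5][o:8][c:7]1C` is a five-membered heterocycle, with the acetyl group on C1 next to the methoxymethyl group on C3, and the methyl group on C7 next to O8.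

The saddle point and the minima on both sides of it were optimised at B3LYP-D3(BJ)/def2-SVP. Every other level here is a single point on those structures.

Questions to keep open while reading on. How high is the barrier at the geometry's own level? What does going to each of the other three levels do to that number? And what does the reaction energy come to at each of them?

Convention for the energies: what follows is electronic energy at B3LYP-D3(BJ)/def2-SVP in the gas phase wherever nothing else is named, with each barrier counted from the complex of the two partners.

Shifts before absolute values, taking the levels one after another. To start, in electronic energy in the gas phase, the change from B3LYP-D3(BJ)/def2-SVP to PBE0-D3(BJ)/def2-SVP//B3LYP-D3(BJ)/def2-SVP moves the barrier, counted from the complex of the two partners, by 0.1 kcal/mol, which counts as about the same. Next, in electronic energy in the gas phase, the change from B3LYP-D3(BJ)/def2-SVP to PBE0-D3(BJ)/def2-TZVP//B3LYP-D3(BJ)/def2-SVP moves the barrier, counted from the complex of the two partners, by 0.2 kcal/mol, which counts as about the same. For the remaining level, in electronic energy in the gas phase, the change from B3LYP-D3(BJ)/def2-SVP to ωB97X-D/6-311+G(d,p)//B3LYP-D3(BJ)/def2-SVP raises the barrier, counted from the complex of the two partners, by 3.4 kcal/mol.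

Now the barriers themselves, in the same order of levels: with the saddle point and the minima on both sides kept as optimised at B3LYP-D3(BJ)/def2-SVP, the barrier in electronic energy above the complex of the two partners in the gas phase comes to 16.0 kcal/mol at B3LYP-D3(BJ)/def2-SVP, 16.1 kcal/mol at PBE0-D3(BJ)/def2-SVP, 15.8 kcal/mol at PBE0-D3(BJ)/def2-TZVP and 19.4 kcal/mol at ωB97X-D/6-311+G(d,p).

Reaction energies get their own paragraph. At the geometry's own level the calculation finds a reaction energy in electronic energy between the minima at the two ends of the path at B3LYP-D3(BJ)/def2-SVP in the gas phase that comes to -77.5 kcal/mol. The second entry is a reaction energy in electronic energy between the minima at the two ends of the path at PBE0-D3(BJ)/def2-SVP//B3LYP-D3(BJ)/def2-SVP in the gas phase that comes to -85.9 kcal/mol. The third is a reaction energy in electronic energy between the minima at the two ends of the path at PBE0-D3(BJ)/def2-TZVP//B3LYP-D3(BJ)/def2-SVP in the gas phase that comes to -82.4 kcal/mol. The fourth is a reaction energy in electronic energy between the minima at the two ends of the path at ωB97X-D/6-311+G(d,p)//B3LYP-D3(BJ)/def2-SVP in the gas phase that comes to -80.3 kcal/mol.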